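`CS[C:10]1=[C:2](C)[C@H:9]2[O:11][C:6](=O)[C@:8]1(C(F)(F)F)[CH:7]=[CH:1]2>>O=[C:6]=[O:11].CS[c:10]1[c:8](C(F)(F)F)[cH:7][cH:1][cH:9][c:2]1C`

`CS[C:10]1=[C:2](C)[C@H:9]2[O:11][C:6](=O)[C@:8]1(Cl)[CH:7]=[CH:1]2>>O=[C:6]=[O:11].CS[c:10]1[c:8](Cl)[cH:7][cH:1][cH:9][c:2]1C`

The two reactions shown share their class: either one, taken from left to right as drawn, is a retro-Diels-Alder loss of carbon dioxide from the bicyclic adduct of a 2-pyrone and an alkyne.

Same in both, the trifluoromethyl member and the chloro member alike: one molecule on the left-hand side, two on the right-hand side, and the bond changes fall on the same labelled atoms. On the left stands a six-membered carbon ring, C8, C7, C1, C9, C2, C10, with double bonds at C7-C1 and C10-C2. A two-atom bridge spans C8 and C9: the carbonyl carbon C6 and the ring oxygen O11. On the right stand carbon dioxide, built from C6, O11 and the carbonyl oxygen, and a benzene ring made of those six ring carbons.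

C8-C6 and C9-O11 break, and the bridge is gone. No two atoms that are unbonded on the left are bonded on the right. O11-C6 rises to a double bond, which gives C6 its two double bonds in carbon dioxide. In the ring, C8-C7, C8-C10, C1-C9 and C9-C2 gain double-bond character, while C7-C1 and C10-C2 are bonds of the benzene ring on the right.

The one changed group stands on C8: a trifluoromethyl group in the trifluoromethyl member, a chloro group in the chloro member. On the left it is on an atom whose bond breaks, with C6 as a direct neighbour of C8. On the right it is on the ring carbon C8, between C7 and C10, and C9 stands opposite it across the ring.

The four reaction energies are electronic energies, computed for the gas phase; two reaction energies within 1.0 kcal/mol of each other are too close to call; otherwise the more negative one is named as the lower; one definition serves both members: right-hand side less left-hand side, taken between the separate, relaxed molecules of the two sides; the four numbers rest on the structures optimised at B3LYP-D3(BJ)/def2-SVP.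

The reaction energies at M06-2X/def2-TZVP are -45.0 kcal/mol (the trifluoromethyl member) and -47.3 kcal/mol (the chloro member); the chloro member's reaction energy is the lower of the two, by 2.3 kcal/mol.

The trifluoromethyl member's reaction energy at ωB97M-V/def2-TZVP amounts to -42.3 kcal/mol, the chloro member's to -44.4 kcal/mol; the two differ by 2.1 kcal/mol, with the chloro member the lower.

Subtracting the trifluoromethyl member's reaction energy from the chloro member's gives the energy of a formal exchange: the chloro member's reaction forwards, the trifluoromethyl member's backwards.

On going from M06-2X/def2-TZVP to ωB97M-V/def2-TZVP the reaction energy of the trifluoromethyl member shifts by +2.7 kcal/mol, the one of the chloro member by +2.9 kcal/mol; with its sign, the difference is -2.3 kcal/mol before and -2.1 kcal/mol after the change, 0.2 kcal/mol apart.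

For 329 counted pairs from 247 reactions of the class, a reaction energy shifts by 2.7 kcal/mol in the median, a difference by 0.2 kcal/mol (sizes only); eight in ten differences change by 0.3 kcal/mol at most; ranking is possible at M06-2X/def2-TZVP for 245 pairs: at ωB97M-V/def2-TZVP the ranking comes out the same in 231, opposite in none, too close to call in 14; the pairs counted for the class include this pair.

Looking ahead to the next pair of this class, no correction is applied: the difference at M06-2X/def2-TZVP is taken over at ωB97M-V/def2-TZVP, and eight times out of ten that misses by 0.3 kcal/mol or less; in 231 of the 245 ranked pairs the lower member stays the same; one reaction energy alone shifts by 2.7 kcal/mol in the median, at least double the 0.2 kcal/mol of a difference; agreement between the two settings is counted; the accuracy of either level is a separate matter.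

Held against that rule, this pair's difference changes by 0.2 kcal/mol, within the rule's 0.3 kcal/mol; the chloro member stays the lower member, at M06-2X/def2-TZVP and at ωB97M-V/def2-TZVP.

How often such an estimate holds was counted on some computed cases of the class; for further cases it may hold less often.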